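`C[C:3](N)([OH:4])[CH:1](C)[C:2](C)(C)C`

Take the two carbons at the centre of this molecule. C3 bears a methyl group, an amino group and the hydroxyl oxygen O4. Its neighbour C1 bears a methyl group, a hydrogen and a tert-butyl group, joined through the quaternary carbon C2. Here is the reaction as drawn: `C[C:3](N)([OH:4])[CH:1](C)[C:2](C)(C)C>>C[C:3](N)([CH:1](C)[OH:4])[C:2](C)(C)C`. Compare the two sides and you can name the bonds yourself: C3-O4 breaks, C2-C1 breaks, C1-O4 forms and C3-C2 forms. So the hydroxyl group and the tert-butyl group swap places between C1 and C3, and no hydrogen moves.

What would you forecast from the structures alone? The forecaster reasoned that the barrier would be set by the cost of loosening C3-O4 and C2-C1 at once in a neutral molecule. It reasoned that the nitrogen lone pair on C3 would ease the loss of the hydroxyl group. It concluded that C3-O4 should change before C1-O4. The forecaster expected the carbon-carbon exchange and the C1-O4 closure to come in a second phase, so the path would run in two stages. The transition state should sit midway along the path.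

Now to the calculation, where the level is B3LYP-D3(BJ)/def2-SVP in the gas phase and the energies are given in electronic energy, unless something else is named; a barrier is counted from the minimum at the reactant end of the path. The bond orders are of Wiberg's kind, in the IAO basis and the charges are IAO charges. Take C3-O4 and C1-O4 as your guide along the path: 50% into the stretch of the path in which the bonds change, the electronic energy at B3LYP-D3(BJ)/def2-SVP in the gas phase stands at 90.7 kcal/mol above the minimum at the reactant end of the path; C3-C2 is 2.54 Å long (bond order 0.17), C1-O4 is 2.04 Å long (0.30), C2-C1 is 2.27 Å long (0.35), C3-O4 is 2.35 Å long (0.11).

How high is the barrier? The calculation gives a barrier of 90.7 kcal/mol in electronic energy above the minimum at the reactant end of the path at B3LYP-D3(BJ)/def2-SVP in the gas phase. Beside it stands a barrier of 98.0 kcal/mol in electronic energy above the minimum at the reactant end of the path at ωB97M-V/def2-TZVP//B3LYP-D3(BJ)/def2-SVP in the gas phase. For the height of the climb, the blind forecast of 52.0 kcal/mol for the barrier in electronic energy above the minimum at the reactant end of the path at B3LYP-D3(BJ)/def2-SVP in the gas phase came out 38.7 kcal/mol too low.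

Where does the transition state lie? The transition state lies at 51% of the stretch of the path in which the bonds change. The blind forecast that the transition state would be central holds: judged by how far the bond changes have come, the transition state is central.

Do the bonds change together or one after the other? Along the path C3-C2 lags behind C3-O4. For the two bonds at O4, C3-O4 is half changed at 28% of the stretch of the path in which the bonds change, and C1-O4 is half changed at 58% of that stretch. Now the sequence at O4: the blind forecast that C3-O4 would change before C1-O4 along the path holds: along the path C3-O4 changes before C1-O4. As for the overall shape of the path, the forecast that the path would run in two stages does not hold: the path runs in one stage.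

Then look at C1-O4 and C2-C1 again: 76% into the stretch of the path in which the bonds change, the electronic energy at B3LYP-D3(BJ)/def2-SVP in the gas phase stands at 60.2 kcal/mol above the minimum at the reactant end of the path; C3-C2 is 2.33 Å long (bond order 0.58), C1-O4 is 1.55 Å long (0.85), C2-C1 is 2.65 Å long (0.03), C3-O4 is 2.43 Å long (0.03). The point at 76% of that stretch is not the path's end: its energy stands 59.2 kcal/mol above the minimum at the product end of the path. The calculation gives a reaction energy in electronic energy between the minima at the two ends of the path at B3LYP-D3(BJ)/def2-SVP in the gas phase that comes to 1.0 kcal/mol.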